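At the reactant end of the path, before any bond has started to change, there is one neutral molecule, a bicyclic cage. The reaction as drawn is `C[C@@:9]12[C@H](C=O)[C@@H](C(F)(F)F)[C@@H:2]([N:5]=[N:1]1)[N:7]=[N:3]2>>C[C:9]1=[N:1][N:5]=[CH:2][C@H](C(F)(F)F)[C@H]1C=O.[N:7]#[N:3]`. In the reactant `C[C@:9]12[N:3]=[N:7][C@H:2]([N:5]=[N:1]1)[C@H](C(F)(F)F)[C@H]2C=O`, C9 and C2 are the bridgeheads, and three bridges of two atoms each run between them: one through N1 and N5, one through N3 and N7, and one through two saturated carbons. The step drawn here, read from left to right, is a retro-Diels-Alder loss of dinitrogen from the bicyclic adduct of an azine and an alkene.

In the cage, N1 and N3 are both bonded to C9, while N5 and N7 are both bonded to C2, and each nitrogen bridge is drawn with a nitrogen-nitrogen double bond. Any two bridges form a six-membered ring with the bridgeheads, and the cage holds eight ring atoms, four carbons and four nitrogens. C9 bears a methyl group and has no hydrogen. C2 bears one hydrogen. The carbon bridge runs from C9 through a ring carbon that carries the formyl group, then through a ring carbon that carries the trifluoromethyl group, to C2. The formyl group thus stands next to C9 and the trifluoromethyl group next to C2, each one carbon removed from its bridgehead, and each of these two bridge carbons keeps one hydrogen.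

Two bonds break in this step, C9-N3 and N7-C2, and both tie the same bridge to the cage. The atoms N3 and N7 leave as one unit, the dinitrogen `[N:7]#[N:3]`, and N3-N7, double in the cage, is triple in that molecule. No new bond joins atoms that were apart in the reactant. In the part that stays, C9-N1 rises to a double bond, C2-N5 rises to a double bond, and N5-N1 drops to a single bond. The other product, `C[C:9]1=[N:1][N:5]=[CH:2][C@H](C(F)(F)F)[C@H]1C=O`, is a six-membered ring of four carbons and two nitrogens, with a carbon-nitrogen double bond at each end of the nitrogen-nitrogen single bond. The methyl group remains on C9 and the hydrogen on C2, and the formyl and trifluoromethyl groups remain on their two neighbouring saturated ring carbons.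

A bond's progress is the share made of its change in Wiberg bond order from end to end of the path; the energies, electronic, in the gas phase, at B3LYP-D3(BJ)/def2-SVP, count from the minimum at the reactant end of the path. This step's barrier is 8.8 kcal/mol and its reaction energy -36.1 kcal/mol. At the saddle point C9-N3 measures 1.83 Å (bond order 0.55) and N7-C2 measures 1.79 Å (bond order 0.59). There the two breaking bonds have come 41% of their way on the mean; in its class, 376 steps computed alike, the median is 39% and eight of ten lie between 36% and 42%: this step lies at the upper edge of that span, within a point of its end. These steps split at their median reaction energy, -35.3 kcal/mol: the more downhill half has its saddle points at a median of 38%, the other half at 39%: within a point of each other: in this class the two halves do not part; this step is of the more downhill half. Taken class by class, 167 classes computed alike: the classes' saddle points lie at a median of 26% in the third with the most downhill median reaction energies (-107.9 kcal/mol to -35.0 kcal/mol), 39% in the middle third, 51% in the third at the uphill end (-7.8 kcal/mol to +38.4 kcal/mol); this step's class, at -35.3 kcal/mol, belongs to the first third; for related steps textbooks know this direction, the more downhill the earlier the saddle point, as the Hammond postulate. On a next step of this step's class allow for 3 points to either side of the class's median: eight of ten or more of its steps lie within that.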